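Straight off the drawing, the groups at the reacting atoms: `CO[B:7](OC)[CH2:6][CH:3]=[CH2:5].FC(F)[CH:9]=[O:2]>>CO[B:7](OC)[O:2][C@H:9](C(F)F)[CH2:5][CH:3]=[CH2:6]`. As drawn, from left to right, this step is an allylboration of an aldehyde. Left side, two molecules. One is `[CH2:5]=[CH:3][CH2:6][B:7](OC)OC`: boron B7 bears two methoxy groups and a three-carbon chain, attached through its methylene C6, running on to C3 and ending at the methylene end C5, with the double bond drawn between C3 and C5. The other is `[O:2]=[CH:9]C(F)F`, an aldehyde: a difluoromethyl group sits on the carbonyl carbon C9, and O2 is the carbonyl oxygen. Right side, one molecule: `[CH2:6]=[CH:3][CH2:5][C@H:9]([O:2][B:7](OC)OC)C(F)F`. Two bonds are new in it. C5-C9 forms, joining the methylene end of the chain to the aldehyde carbon, and B7-O2 forms, joining boron to the aldehyde oxygen. One bond is gone: C6-B7 breaks, so the chain that hung on boron through C6 now hangs on C9 through C5. In the chain, C5-C3 drops to a single bond and C3-C6 rises to a double bond, which makes C6 the new methylene end. O2-C9 drops to a single bond as well. Boron ends up with three oxygens on it, O2 among them, and C9 is drawn as a stereocentre with one set configuration.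

Throughout this class two molecules become one; the geometries, the harmonic frequencies and the energies all come from one level, B3LYP-D3(BJ)/def2-SVP in the gas phase; for both reaction energies the reactant side's energy is taken off the product side's: a difference between the separate, relaxed molecules of the two sides; each species counts as an ideal gas at 1 atm, 298.15 K. The electronic reaction energy of this step, -54.3 kcal/mol, becomes -36.9 kcal/mol in free energy: the correction amounts to +17.4 kcal/mol. Two molecules end as one, so free motion has turned into vibration: the entropy term alone comes to +14.2 kcal/mol; the rest of the correction, +3.2 kcal/mol, is zero-point energy and thermal enthalpy. For the 22,021 computed steps of whatever class in which two molecules become one, the largest with 28 non-hydrogen atoms, the median of the corrections is +18.1 kcal/mol and four in five fall between +16.1 kcal/mol and +19.7 kcal/mol; for a similar step of a class not counted here: add 18.1 kcal/mol to its electronic reaction energy; margin 2.0 kcal/mol. That count is mostly of cycloadditions, though, and a whole class of any kind can lie outside its margin, often at about 15 kcal/mol. In this class by itself 98 steps are counted: a median correction of +16.9 kcal/mol, with four in five from +15.9 kcal/mol to +18.5 kcal/mol; this step lies inside that range. The reaction energy in free energy of a further step of this class is estimated by its electronic reaction energy plus 16.9 kcal/mol, the margin being 1.6 kcal/mol, that range's farthest reach from its median; neither margin says how accurate a reaction energy is at this level: each measures the spread of the correction. For this step the count of molecules alone leads to -36.2 kcal/mol, the calculation to -36.9 kcal/mol: a gap of 0.7 kcal/mol, inside the count's margin of 2.0 kcal/mol. With the class known, -54.3 kcal/mol plus 16.9 kcal/mol comes to -37.4 kcal/mol, which leaves 0.5 kcal/mol to the computed -36.9 kcal/mol, inside the class's margin of 1.6 kcal/mol; of the two the class's rule lands nearer.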